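Have a look at this one: `Cc1cn[c:1]([NH:4][C:5](=[O:2])[N:7]2[CH2:3][C@@H](N(C)c3ccc(Cl)c(C)c3)C[CH2:6]2)s1`. Start at the far end, on the benzene ring, where a chlorine and a methyl sit on neighbouring carbons. That ring hangs on a tertiary amine nitrogen, which also carries a methyl and joins the pyrrolidine at its stereocentre, the ring carbon bonded to C3. Walk on round the ring: C3 and C6 are the methylene carbons on N7, the ring nitrogen. N7 is bonded to the carbonyl carbon C5, which holds O2 and, on its other side, N4. N4 keeps its hydrogen and leads out to C1 of a methylthiazole. The whole pyrrolidine swings against the carbonyl. No bond forms or breaks: this is a turn around the carbon-nitrogen bond of a urea. The drawing leaves the shape of that turn open. Behind both energies and geometries stands OrbMol v2, a neural network potential. Which ring carbon sits beside O2 at each end of the turn? What does N7 do on the way over, and how far does C5-N7 stretch? Does C5-N4 feel any of it? What does the turn cost? Start with the ends of the turn. C6 and C3 trade places: C6 is on the side of O2 at the outset, C3 at the finish. The dihedral angle O2-C5-N7-C6 moves from about -5° at the outset to 55° at the top and to about -175° at the finish. At the top the torsion O2-C5-N7-C3 comes to -62°; it is about 180° at the outset and about -5° at the finish. At the top both groups on N7 lean toward O2, one on each face of the carbonyl plane. C5-N7 stands at 1.43 Å at the top, against 1.36 Å at the outset and 1.36 Å at the finish. The sum of the three bond angles at N7 reads about 330° at the top, against 360° at the outset and 360° at the finish. OrbMol v2 imitates ωB97M-V/def2-TZVPD. C5-N4 stands at 1.36 Å at the top, against 1.38 Å at the outset and 1.38 Å at the finish. The departure from flat about N4-C5 stays at about 0° throughout. The zero is the starting minimum, with gas-phase electronic energy. The turn costs a barrier of 10.3 kcal/mol. The path started from a single initial conformer. The end minus the start comes to 0.3 kcal/mol, and the two count as level. Just one of the two ways over the top was computed.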